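`C=C/[CH:4]=[N+:9](/C)[O-:1].CC/[CH:3]=[N:5]/C`

The ring in which the bonds change has five atoms: C4, N9 and O1 of the nitrone, and C3 and N5 of the imine. The reaction as drawn, with these atoms labelled, is `C=C/[CH:4]=[N+:9](/C)[O-:1].CC/[CH:3]=[N:5]/C>>C=C[C@H:4]1[N:9](C)[O:1][C@H:3](CC)[N:5]1C`. The step drawn here, read from left to right, is a 1,3-dipolar cycloaddition of a nitrone to an imine.

Read the two molecules atom by atom. In the nitrone, C4 carries the ethenyl group and a hydrogen and is joined by a double bond to N9. N9 bears a methyl group and a formal positive charge. O1 is joined to N9 by a single bond and bears the formal negative charge. In the imine, C3 carries the ethyl group and a hydrogen and is joined by a double bond to N5, which bears a methyl group. The atoms C4, N9 and O1 make up the dipole, with N9 as its middle atom and C4 and O1 as its ends.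

Two bonds form, C4-N5 and O1-C3. As drawn, C4-N9 drops to a single bond, and N5-C3 drops to a single bond. The ring of the product, `C=C[C@H:4]1[N:9](C)[O:1][C@H:3](CC)[N:5]1C`, runs from C4 through N9, O1, C3 and N5 back to C4, with the ethenyl group on C4 and the ethyl group on C3. The transition state is endo: the ethyl group on C3 points to the side of N9.

For all that comes next, unless the sentence names something else, read every energy as electronic energy at B3LYP-D3(BJ)/def2-SVP in the gas phase and every barrier as measured from the complex of the two partners. The charges are IAO charges and the bond orders are of Wiberg's kind, in the IAO basis. How far apart do C4 and N5, and O1 and C3, stand near the start of the stretch in which the bonds change? In the calculation, the point at 4% of the stretch of the path in which the bonds change has an electronic energy at B3LYP-D3(BJ)/def2-SVP in the gas phase of 9.8 kcal/mol above the complex of the two partners, with 2.80 Å for C4-N5 (bond order 0.03), 2.41 Å for O1-C3 (0.08).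

How high is the barrier? The calculation gives a barrier of 26.0 kcal/mol above the complex of the two partners, in electronic energy at B3LYP-D3(BJ)/def2-SVP in the gas phase. Beside it stands a barrier of 26.4 kcal/mol above the complex of the two partners, in electronic energy at ωB97M-V/def2-TZVP//B3LYP-D3(BJ)/def2-SVP in the gas phase.

Where on the path does the transition state lie? The transition state comes at 58% of the stretch of the path in which the bonds change.

What share of their change have the two forming bonds made there? The two forming bonds have made 46% of their change in bond order at the transition state, on average: by that measure (under 40% early, over 60% late) it is central; where it lies on the way, in per cent of the stretch, is another measure. The path runs in one stage.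

What distances do C4-N5 and O1-C3 reach near the close of the stretch? On the computed path, the point at 97% of the stretch of the path in which the bonds change has an electronic energy at B3LYP-D3(BJ)/def2-SVP in the gas phase of 2.8 kcal/mol above the complex of the two partners, with 1.64 Å for C4-N5 (bond order 0.85), 1.48 Å for O1-C3 (0.90). From the point at 97% of that stretch the energy has 7.9 kcal/mol yet to fall to the minimum at the product end of the path. The computed step has a reaction energy of -5.1 kcal/mol between the minima at the two ends of the path, in electronic energy at B3LYP-D3(BJ)/def2-SVP in the gas phase.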